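Both reactions start from a four-membered ring that carries a ring ketone, a ring double bond and a methyl group, and both open that ring to a chain ending in a ketene. The nitro member runs `C[C@@H:4]1[C:6](=O)[CH:1]=[C:8]1[N+](=O)[O-]>>C/[CH:4]=[C:8](\[N+](=O)[O-])[CH:1]=[C:6]=O`, and the acetyl member runs `CC(=O)[C:8]1=[CH:1][C:6](=O)[C@@H:4]1C>>CC(=O)/[C:8]([CH:1]=[C:6]=O)=[CH:4]\C`.

The labels on the ring atoms are shared. C6 is the carbonyl carbon, C4 holds the methyl group, C1 holds a hydrogen, and C8 is bonded to C1 and C4. C6-C4 breaks. C6-C1 rises to a double bond, C8-C4 rises to a double bond, and C1-C8 drops to a single bond.

What is changed? Only the group on C8: a nitro group in one member, an acetyl group in the other. No bond breaks at C8. It stands next to C4, one end of the breaking bond, and both of its ring bonds change order as drawn. Three questions are open. What does the group on C8 do to the barrier? What does the transition state look like in each member? Where does each ring opening end?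

The barrier comes first. Unless something else is named, barriers are counted from the minimum at the reactant end of the path and given in electronic energy, in the gas phase, at ωB97M-V/def2-TZVP//B3LYP-D3(BJ)/def2-SVP. With that settled, how high is each barrier? From the acetyl member to the nitro member the barrier in electronic energy above the minimum at the reactant end of the path at ωB97M-V/def2-TZVP//B3LYP-D3(BJ)/def2-SVP in the gas phase goes down by 2.4 kcal/mol, from 28.4 kcal/mol to 26.0 kcal/mol.

Now the saddle points. The bond to ask about is C6-C4, the one that breaks, along with its two end atoms. How far has C6-C4 come in each member, and what charge sits on C6 and on C4? By bond order is meant the Wiberg bond order in the IAO basis, by charge the IAO charge, at B3LYP-D3(BJ)/def2-SVP. The two members are about the same in the share of its change in bond order that C6-C4 has made, the charge on C6 and the charge on C4, all at the transition state, and the transition state is central in both members.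

The other end of the path is next. Where does each opened chain stand relative to its ring? The reaction energy in electronic energy between the minima at the two ends of the path at ωB97M-V/def2-TZVP//B3LYP-D3(BJ)/def2-SVP in the gas phase for the acetyl member, 0.1 kcal/mol, is higher than that for the nitro member, -4.2 kcal/mol.

One question remains: how far does the barrier of each member hang on the method? The optimised structures themselves give a barrier for the acetyl member of 24.8 kcal/mol in electronic energy above the minimum at the reactant end of the path at B3LYP-D3(BJ)/def2-SVP in the gas phase. Beside it stands a barrier for the nitro member of 22.0 kcal/mol in electronic energy above the minimum at the reactant end of the path at B3LYP-D3(BJ)/def2-SVP in the gas phase.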